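`C[N-:1][N+:7]#[C:8]C(F)(F)F.CC(=O)N(C)[CH:4]=[CH2:5]`

The ring in which the bonds change has five atoms, N1, N7, C8, C4 and C5, and they stand in the reaction `C[N-:1][N+:7]#[C:8]C(F)(F)F.CC(=O)N(C)[CH:4]=[CH2:5]>>CC(=O)N(C)[C@H:4]1[C:8](C(F)(F)F)=[N:7][N:1](C)[CH2:5]1`. The step drawn here, read from left to right, is a 1,3-dipolar cycloaddition of a nitrile imine to an alkene.

The one partner supplies a chain of three atoms. N1 carries a methyl group and a formal negative charge, N7 carries a formal positive charge, and C8, joined to N7 by a triple bond, bears the trifluoromethyl group. The other partner supplies two atoms: C4 is bonded to an amide nitrogen that also holds a methyl and an acetyl group, and C5 is a methylene end. Two bonds form, C8-C4 and N1-C5. C4-C5 drops to a single bond, and C8-N7 stands as a double bond in the product.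

How high is the saddle point on the way to this ring? From where is its height counted? What becomes of the number when the method or the medium changes?

For what comes next, energies are given in electronic energy at ωB97M-V/def2-TZVP//B3LYP-D3(BJ)/def2-SVP in the gas phase and a barrier is counted from the separated molecules, unless something else is named. On that convention the calculation finds a 10.3 kcal/mol barrier at ωB97M-V/def2-TZVP//B3LYP-D3(BJ)/def2-SVP in the gas phase, in electronic energy, above the separated molecules.

A second starting point yields a 13.0 kcal/mol barrier at ωB97M-V/def2-TZVP//B3LYP-D3(BJ)/def2-SVP in the gas phase, in electronic energy, above the complex of the two partners. How far apart do the two zeros lie? Counted from the complex of the two partners the barrier in electronic energy at B3LYP-D3(BJ)/def2-SVP in the gas phase is 5.9 kcal/mol higher than counted from the separated molecules. The depth of the complex is no sharp number here: in a double-zeta basis close partners borrow each other's basis functions, and that lowers both the complex and the transition state by a few kcal/mol against the separated molecules.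

Now the structures stay as they are and the method changes. What does each method give? Keeping the structures of the saddle point and of the minima on both sides as B3LYP-D3(BJ)/def2-SVP gave them, the barrier in electronic energy above the separated molecules in the gas phase is 4.6 kcal/mol at B3LYP-D3(BJ)/def2-SVP, 7.8 kcal/mol at M06-2X/6-31G(d), 9.0 kcal/mol at PBE0-D3(BJ)/def2-TZVP and 10.3 kcal/mol at ωB97M-V/def2-TZVP. Two of these steps can also be stated as shifts. With B3LYP-D3(BJ)/def2-SVP as the reference, M06-2X/6-31G(d)//B3LYP-D3(BJ)/def2-SVP gives a barrier, counted from the separated molecules, that is 3.2 kcal/mol higher, in electronic energy in the gas phase. With B3LYP-D3(BJ)/def2-SVP as the reference, PBE0-D3(BJ)/def2-TZVP//B3LYP-D3(BJ)/def2-SVP gives a barrier, counted from the separated molecules, that is 4.4 kcal/mol higher, in electronic energy in the gas phase.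

Each of two solvents then enters through two continuum models. The barrier, counted from the separated molecules, rises by 1.9 kcal/mol on the way from the gas phase into a conductor-like polarizable continuum model of toluene, at B3LYP-D3(BJ)/def2-SVP, in electronic energy, and the barrier, counted from the separated molecules, rises by 2.0 kcal/mol on the way from the gas phase into the SMD (solvation model based on density) continuum model of toluene, at B3LYP-D3(BJ)/def2-SVP, in electronic energy. The barrier, counted from the separated molecules, rises by 3.3 kcal/mol on the way from the gas phase into a conductor-like polarizable continuum model of acetonitrile, at B3LYP-D3(BJ)/def2-SVP, in electronic energy, and the barrier, counted from the separated molecules, rises by 3.2 kcal/mol on the way from the gas phase into the SMD (solvation model based on density) continuum model of acetonitrile, at B3LYP-D3(BJ)/def2-SVP, in electronic energy.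

Where does the step lead? The path ends at the closed ring of `CC(=O)N(C)[C@@H]1CN(C)N=C1C(F)(F)F`. The step has a reaction energy of -58.8 kcal/mol at B3LYP-D3(BJ)/def2-SVP in the gas phase, in electronic energy, between the minima at the two ends of the path. The calculation finds a reaction energy of -65.1 kcal/mol at ωB97M-V/def2-TZVP//B3LYP-D3(BJ)/def2-SVP in the gas phase, in electronic energy, between the minima at the two ends of the path.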